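I start with what is drawn. Here are two molecules, `COC[C@H:4](C)[C:5](=O)[N:6]=[N+:8]=[N-:7]` and `C[C@@H:4](O[Si](C)(C)C)[C:5](=O)[N:6]=[N+:8]=[N-:7]`. In both, C4 sits on the carbonyl carbon C5, C5 sits on N6, and N6 carries N8 and N7. In both, C4 also bears a methyl group. The reaction is `COC[C@H:4](C)[C:5](=O)[N:6]=[N+:8]=[N-:7]>>COC[C@H:4](C)[N:6]=[C:5]=O.[N:8]#[N:7]`. C4-N6 forms. C4-C5 breaks. N6-N8 breaks, and N8 and N7 leave as dinitrogen. The varied group sits on C4, an atom that forms one bond and breaks another. The methoxymethyl member has a methylene between C4 and its oxygen. The trimethylsiloxy member has its oxygen directly on C4.

Now a forecaster's line of thought, before any number. The forecaster pictured C4 bridging C5 and N6 with a partial positive charge. It reasoned that anything stabilising positive charge at C4 would lower the barrier. The forecaster expected the oxygen on C4 of the trimethylsiloxy member to donate a lone pair into that deficit. The silyl group should weaken this donation somewhat. The forecaster expected the oxygen of the methoxymethyl member to act by induction alone, and that induction should slightly destabilise C4. The forecaster concluded that the trimethylsiloxy member would have the lower barrier. It guessed a size for the gap as well.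

Barriers are counted from the reactant at its lowest located minimum; unless something else is named they are given in electronic energy, in the gas phase, at ωB97M-V/def2-TZVP//B3LYP-D3(BJ)/def2-SVP. Turning to the direction of the effect: the blind forecast that the trimethylsiloxy member would have the lower barrier holds: the barrier in electronic energy above the reactant at its lowest located minimum at ωB97M-V/def2-TZVP//B3LYP-D3(BJ)/def2-SVP in the gas phase for the trimethylsiloxy member, 26.7 kcal/mol, is lower than that for the methoxymethyl member, 27.9 kcal/mol. The blind forecast of 2.5 kcal/mol for the gap by which the trimethylsiloxy member would lie below the other, both barriers taken in electronic energy above the reactant at its lowest located minimum at ωB97M-V/def2-TZVP//B3LYP-D3(BJ)/def2-SVP in the gas phase, came out 1.3 kcal/mol too large, which counts as a hit. Now the plain difference between the members. The barrier in electronic energy above the reactant at its lowest located minimum at ωB97M-V/def2-TZVP//B3LYP-D3(BJ)/def2-SVP in the gas phase of the trimethylsiloxy member lies 1.2 kcal/mol below that of the methoxymethyl member.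

I go to the transition states. The bond orders are of Wiberg's kind, in the IAO basis and the charges are IAO charges, at B3LYP-D3(BJ)/def2-SVP. The group sits on C4. The bond I ask about now is C4-N6. C4-N6 at the transition state of the trimethylsiloxy member, 2.26 Å, is longer than that bond at the transition state of the methoxymethyl member, 2.20 Å. Then I take the bond to the leaving nitrogen. N6-N8 at the transition state of the trimethylsiloxy member, 1.75 Å, is shorter than that bond at the transition state of the methoxymethyl member, 1.80 Å. That leaves C4-C5 and the charges. The two members are about the same in the C4-C5 distance, the charge on C5, the charge on N6 and the charge on N8, all at the transition state. C4 itself carries the varied group, and I check it separately. The charge on C4 at the transition state of the methoxymethyl member, -0.11 e, is more negative than that at the transition state of the trimethylsiloxy member, 0.12 e.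

Next I compare the bonds inside each member. I begin with the methoxymethyl member. At the transition state of the methoxymethyl member, C4-N6 is less advanced than N6-N8, and at the transition state of the methoxymethyl member, N6-N8 is further along than C4-C5. Now the trimethylsiloxy member. At the transition state of the trimethylsiloxy member, C4-N6 is less advanced than N6-N8, and at the transition state of the trimethylsiloxy member, N6-N8 is further along than C4-C5. Where on the path do these saddle points lie? The transition state is early in both members.

Where does the step end? The reaction energy in electronic energy between the separate, relaxed molecules of the two sides at ωB97M-V/def2-TZVP//B3LYP-D3(BJ)/def2-SVP in the gas phase for the trimethylsiloxy member, -58.8 kcal/mol, is lower than that for the methoxymethyl member, -55.1 kcal/mol. One more pair of barriers remains. The barrier in electronic energy above the reactant at its lowest located minimum at B3LYP-D3(BJ)/def2-SVP in the gas phase for the trimethylsiloxy member, 32.9 kcal/mol, is lower than that for the methoxymethyl member, 35.7 kcal/mol.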